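What barrier does the calculation give for the step `C[C:1]([C:8](N)=[C:4](N)N)=[C:7](C)C>>C[C:1]1=[C:8](N)[C:4](N)(N)[C:7]1(C)C`, and how far does that number differ from level to level?

The bonds change within a ring of four atoms at the saddle point: C1, C8, C4 and C7. In the reactant, C7 carries two methyl groups and is double-bonded to C1. C1 carries one methyl group and is singly bonded to C8, and C8 carries one amino group and is double-bonded to C4, which carries two amino groups. C4 and C7 stand at the two ends of this four-carbon chain, so a new bond, C4-C7, closes a ring. C8-C4 drops to a single bond, C1-C7 drops to a single bond and C8-C1 rises to a double bond, all in the same step.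

The saddle point and the minima on both sides were optimised at B3LYP-D3(BJ)/def2-SVP, and each other level named below is a single point on those geometries. How high is the saddle point above the open chain? What is the reaction energy of the ring closure? What do the other levels give for these two quantities?

What follows is electronic energy at B3LYP-D3(BJ)/def2-SVP in the gas phase wherever nothing else is named, with each barrier counted from the minimum at the reactant end of the path. The ring closure needs a 38.8 kcal/mol barrier in electronic energy above the minimum at the reactant end of the path at B3LYP-D3(BJ)/def2-SVP in the gas phase. The step carries a 9.9 kcal/mol reaction energy in electronic energy between the minima at the two ends of the path at B3LYP-D3(BJ)/def2-SVP in the gas phase.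

Two single-point levels remain. The ring closure needs a 39.6 kcal/mol barrier in electronic energy above the minimum at the reactant end of the path at B3LYP/def2-SVP//B3LYP-D3(BJ)/def2-SVP in the gas phase. The step carries a 10.2 kcal/mol reaction energy in electronic energy between the minima at the two ends of the path at B3LYP/def2-SVP//B3LYP-D3(BJ)/def2-SVP in the gas phase. Set against B3LYP-D3(BJ)/def2-SVP, B3LYP/def2-SVP//B3LYP-D3(BJ)/def2-SVP moves the barrier, counted from the minimum at the reactant end of the path, by 0.8 kcal/mol, which counts as about the same, both in electronic energy in the gas phase.

One single-point level is left to take. The ring closure needs a 42.5 kcal/mol barrier in electronic energy above the minimum at the reactant end of the path at M06-2X/def2-TZVP//B3LYP-D3(BJ)/def2-SVP in the gas phase. The step carries an 8.5 kcal/mol reaction energy in electronic energy between the minima at the two ends of the path at M06-2X/def2-TZVP//B3LYP-D3(BJ)/def2-SVP in the gas phase. Set against B3LYP-D3(BJ)/def2-SVP, M06-2X/def2-TZVP//B3LYP-D3(BJ)/def2-SVP raises the barrier, counted from the minimum at the reactant end of the path, by 3.7 kcal/mol, both in electronic energy in the gas phase.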